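The same two molecules stand at the start of all four paths: the diene `C/[CH:4]=[CH:2]/[CH:3]=[CH:8]/Cl`, which carries a methyl group on C4 and a chlorine on C8, and the alkene `N#C[CH:1]=[CH2:7]`, which carries the cyano group on C1 and has a methylene end at C7. The fork has two branches. One is the choice of which alkene carbon meets which diene end. The other is the shape word of the transition state, endo or exo.

In path 4 and path 3 the new bonds are C4-C1 and C8-C7, which puts the cyano carbon next to the methyl-bearing carbon in the six-membered ring of the product. Path 4 is exo and gives `C[C@@H:4]1[CH:2]=[CH:3][C@H:8](Cl)[CH2:7][C@H:1]1C#N`; path 3 is endo and gives `C[C@H:4]1[CH:2]=[CH:3][C@@H:8](Cl)[CH2:7][C@H:1]1C#N`. In path 1 and path 2 the new bonds are C4-C7 and C8-C1, and the cyano carbon ends up next to the chlorine-bearing carbon. Path 1 is endo and gives `C[C@H:4]1[CH:2]=[CH:3][C@@H:8](Cl)[C@@H:1](C#N)[CH2:7]1`; path 2 is exo and gives `C[C@@H:4]1[CH:2]=[CH:3][C@H:8](Cl)[C@@H:1](C#N)[CH2:7]1`. In every product C2-C3 is drawn as the double bond of the ring.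

How are the two new bonds stretched at each saddle point, and how high does each saddle point lie?

Take path 4. In the optimised structure, C4-C1 at the transition state of path 4, 2.42 Å, is longer than C8-C7, 2.10 Å. For what follows, by bond order is meant the Wiberg bond order in the IAO basis, at B3LYP-D3(BJ)/def2-SVP. On that scale C4-C1 has made 29% of its change in bond order at the transition state of path 4, and C8-C7 has made 44% of its change in bond order.

Path 1 joins the partners the other way round. There C4-C7 at the transition state of path 1, 2.12 Å, is shorter than C8-C1, 2.38 Å. In bond order, C4-C7 has made 43% of its change in bond order at the transition state of path 1, while C8-C1 has made 28% of its change in bond order.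

Path 2 makes the same two bonds as path 1, with the exo shape. Its saddle point shows 2.10 Å for C4-C7 and 2.41 Å for C8-C1 at the transition state of path 2.

Path 3 makes the same two bonds as path 4, with the endo shape. Its saddle point shows 2.40 Å for C4-C1 and 2.12 Å for C8-C7 at the transition state of path 3.

Where along the way from starting molecules to ring do these saddle points stand? According to the calculation, the transition state is early in all four paths.

Now the heights. For the energies, the level is ωB97M-V/def2-TZVP//B3LYP-D3(BJ)/def2-SVP in the gas phase and the energies are given in electronic energy, unless something else is named; a barrier is counted from the separated molecules. Path 4 has a barrier of 18.2 kcal/mol in electronic energy above the separated molecules at ωB97M-V/def2-TZVP//B3LYP-D3(BJ)/def2-SVP in the gas phase on path 4. Path 1 has a barrier of 19.4 kcal/mol in electronic energy above the separated molecules at ωB97M-V/def2-TZVP//B3LYP-D3(BJ)/def2-SVP in the gas phase on path 1. Path 2 comes to a barrier of 19.2 kcal/mol in electronic energy above the separated molecules at ωB97M-V/def2-TZVP//B3LYP-D3(BJ)/def2-SVP in the gas phase on path 2. Path 3 shows a barrier of 18.4 kcal/mol in electronic energy above the separated molecules at ωB97M-V/def2-TZVP//B3LYP-D3(BJ)/def2-SVP in the gas phase on path 3.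

How wide is the spread over the four? The computed barriers span a range of 1.2 kcal/mol between the lowest and the highest value of the barrier in electronic energy above the separated molecules at ωB97M-V/def2-TZVP//B3LYP-D3(BJ)/def2-SVP in the gas phase in the series.

What does the change of partner ends do to the barrier? With path 1 set beside path 4, from path 1 to path 4 the barrier in electronic energy above the separated molecules at ωB97M-V/def2-TZVP//B3LYP-D3(BJ)/def2-SVP in the gas phase goes down by 1.2 kcal/mol, from 19.4 kcal/mol to 18.2 kcal/mol. With the two exo paths side by side, the barrier in electronic energy above the separated molecules at ωB97M-V/def2-TZVP//B3LYP-D3(BJ)/def2-SVP in the gas phase of path 4 and that of path 2 lie 1.0 kcal/mol apart, which counts as about the same.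

What remains is the pair that makes C4-C1 and C8-C7. For these two, the barrier in electronic energy above the separated molecules at ωB97M-V/def2-TZVP//B3LYP-D3(BJ)/def2-SVP in the gas phase of path 4 and that of path 3 lie 0.2 kcal/mol apart, which counts as about the same. As for the verdict, path 4 and path 3 lie too close to name a winner.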